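The forecaster could see the drawn structures, the bonds that change, the level and the medium. It could see no number of the calculation.

What do the structures show? The reactant is `C/[N:7]=[C:8](/[O:1][c:4]1ccccc1)C(OC)OC`. C8 carries the dimethoxymethyl group, a double bond to N7 and a single bond to O1. N7 bears a methyl group, and O1 bears the phenyl ring through its ring carbon C4. The product is `COC(OC)[C:8](=[O:1])[N:7](C)[c:4]1ccccc1`. The phenyl ring has moved from oxygen to nitrogen: C4-N7 forms and C4-O1 breaks, while O1-C8 rises to a double bond and C8-N7 drops to a single bond.

How should the ring travel? The forecaster reasoned that it would move in one concerted motion, with C4, O1, C8 and N7 all bound together. It expected the nitrogen lone pair to attack C4 and the ring to take on negative charge.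

What should that cost? An unsubstituted ring should stabilise such charge poorly, and the tight geometry should give poor overlap between the lone pair and the ring. Both factors should push the barrier up. The groups on C8 and N7 were thought to do little to help.

What should the saddle point look like? The forecaster pictured C4 as bound about equally to both heteroatoms, and it expected a central transition state. It expected C4-N7 to be the longer of the two partial bonds, given the larger radius it assigned to nitrogen.

How many stages does the path have? The path runs in one stage.

How high is the climb? What follows is electronic energy with zero-point energy at PBE0-D3(BJ)/def2-SVP on geometries from B3LYP-D3(BJ)/def2-SVP in the gas phase wherever nothing else is named, with each barrier counted from the minimum at the reactant end of the path. The migration of the phenyl ring costs a barrier of 37.5 kcal/mol in electronic energy with zero-point energy above the minimum at the reactant end of the path at PBE0-D3(BJ)/def2-SVP//B3LYP-D3(BJ)/def2-SVP in the gas phase. The blind forecast of 42.0 kcal/mol for the barrier in electronic energy with zero-point energy above the minimum at the reactant end of the path at PBE0-D3(BJ)/def2-SVP//B3LYP-D3(BJ)/def2-SVP in the gas phase came out 4.5 kcal/mol too high.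

What separates the two ends of the path? The calculation has a -16.9 kcal/mol reaction energy in electronic energy with zero-point energy between the minima at the two ends of the path at PBE0-D3(BJ)/def2-SVP//B3LYP-D3(BJ)/def2-SVP in the gas phase.

Where does the new bond stand at the saddle point? The optimised structure has a C4-N7 distance of 1.84 Å at the transition state, and the path closes with a C4-N7 distance of 1.43 Å at the product end of the path. The blind forecast of 1.95 Å for C4-N7 at the transition state came out 0.11 Å too long, which counts as a hit.

And the bond that breaks? The path opens with a C4-O1 distance of 1.38 Å at the reactant end of the path, and the saddle point has a C4-O1 distance of 1.72 Å at the transition state. The forecast of 1.85 Å for C4-O1 came out 0.13 Å too long, which counts as a hit.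

Distances are one measure, and a second comes next. By bond order is meant the Wiberg bond order in the IAO basis, by charge the IAO charge, at B3LYP-D3(BJ)/def2-SVP. For the two bonds to the ring carbon, the saddle point has a bond order of 0.50 for C4-N7 at the transition state and a bond order of 0.56 for C4-O1. The two bonds to the central carbon of the chain stand beside them, with a bond order of 1.28 for O1-C8 and a bond order of 1.58 for C8-N7.

What happens to the charge on the two atoms that pass the ring between them? The atom that receives the ring has -0.31 e on N7 at the reactant end of the path and -0.22 e on N7 at the transition state. The atom that releases it has -0.32 e on O1 at the reactant end of the path and -0.39 e on O1 at the transition state.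

That leaves the look of the transition state. C4-N7 has covered 49% of the way to its product bond order, and C4-O1 has covered 43% of the way to its product bond order. On average the two forming and breaking bonds stand at 46% of their change in bond order. The blind forecast that the transition state would be central holds: the saddle point is central.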